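On the left of `Fc1ccccc1[C@@H:9]([CH:8]=[CH2:1])[O:7][C:5]#[N:6]>>Fc1ccccc1/[CH:9]=[CH:8]\[CH2:1][N:6]=[C:5]=[O:7]`, C9 carries a fluorophenyl ring, one hydrogen, a vinyl group made of C8 and C1, and the oxygen O7, and O7 in turn carries the cyano group of C5 and N6. The step drawn here, read from left to right, is a [3,3]-sigmatropic rearrangement of an allylic cyanate or thiocyanate to an isocyanate or isothiocyanate.

The reactant `[CH2:1]=[CH:8][C@@H:9]([O:7][C:5]#[N:6])c1ccccc1F` is an allylic cyanate with C9 as its allylic carbon. C9 bears four different groups, which makes it a stereocentre as drawn. C1 is the terminal methylene of the vinyl group, with two hydrogens. N6 is the end atom of the cyano group and bears nothing else. C5 is bonded to O7 and N6 alone. The fluorine stands on the ring carbon adjacent to the one that bears C9, and neither the fluorine nor any bond of the ring changes in the drawn reaction.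

Between the two sides, N6-C1 forms and O7-C9 breaks. C5-O7 rises to a double bond, C9-C8 rises to a double bond, and C8-C1 drops to a single bond. N6-C5 goes from triple to double. In the calculation, the reacting atoms N6, C5, O7, C9, C8 and C1 form a ring of six atoms at the saddle point.

New in the product `[O:7]=[C:5]=[N:6][CH2:1]/[CH:8]=[CH:9]\c1ccccc1F` are an isocyanate group, attached through N6 to the methylene C1, and an alkene between C9 and C8, drawn cis, with the fluorophenyl ring on C9 and the methylene on C8. The stereocentre at C9 is gone.

Geometries from B3LYP-D3(BJ)/def2-SVP; on them electronic energies in the gas phase, barriers from the reactant at its lowest located minimum. 13.4 kcal/mol at B3LYP-D3(BJ)/def2-SVP, 10.9 kcal/mol at B3LYP-D3(BJ)/def2-TZVP: this step's barrier moves by -2.5 kcal/mol between the two. Eight of ten of the 165 steps of its class computed alike show a move between -2.6 kcal/mol and -0.8 kcal/mol, with a median of -2.1 kcal/mol: this step lies inside that span. The barrier at B3LYP-D3(BJ)/def2-SVP with the class's median added came within 1.3 kcal/mol of the barrier at B3LYP-D3(BJ)/def2-TZVP in eight of ten or more of these steps: allow for as much on a next step of the class. On this step itself 13.4 kcal/mol with the median added gives 11.3 kcal/mol, 0.4 kcal/mol from the 10.9 kcal/mol at B3LYP-D3(BJ)/def2-TZVP: within that allowance; with nothing added the two barriers lie 2.5 kcal/mol apart; this step is itself among the 165 steps counted. B3LYP-D3(BJ)/def2-TZVP puts this step's barrier too low: on the same geometries ωB97M-V/def2-TZVP gives 19.4 kcal/mol.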